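`FC(F)[C@@:7]12O[C@@H:6]([CH:2]=[CH:5]1)[C:4](C(F)(F)F)=[C:3]2C(F)(F)F>>FC(F)[c:7]1o[cH:6][c:4](C(F)(F)F)[c:3]1C(F)(F)F.[CH:5]#[CH:2]`

`FC(F)(F)[C:4]1=[C:3](C(F)(F)F)[C@:7]2(c3ccc(Br)cc3)O[C@H:6]1[CH:2]=[CH:5]2>>FC(F)(F)[c:4]1[c:3](C(F)(F)F)[c:7](-c2ccc(Br)cc2)o[cH:6]1.[CH:5]#[CH:2]`

One class holds both reactions shown: taken from left to right as drawn, either one is a retro-Diels-Alder loss of an alkyne from a 7-oxanorbornadiene to a furan.

One change between the two structures: the group on C7, a difluoromethyl group in the difluoromethyl member, a 4-bromophenyl group in the 4-bromophenyl member. Everything in these notes on the bonds applies to both members.

Left-hand side: one bicyclic molecule. C7 and C6 are the bridgeheads. An oxygen bridges them, and so do two carbon bridges: C5 and C2, joined by a double bond, and C3 and C4, joined by a double bond.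

Right-hand side: two molecules. One is a furan whose ring contains that oxygen, C7, C3, C4 and C6; the other is acetylene, made of C2 and C5.

Gone on the right: C7-C5 and C6-C2, the two bonds that break. C7-C3 and C4-C6 rise to double bonds, C3-C4 drops to a single bond, and C2-C5 rises to a triple bond. No new bond joins atoms that were unbonded on the left.

Where the group sits: on the left, directly on C7, an atom of the broken C7-C5 bond. On the right, still on C7, now a furan ring carbon next to the oxygen and C3. The C6-C2 bond is further off: C6 is one atom removed from C7, through the bridging oxygen. Acetylene carries no part of the group.

A reaction energy is, for both members, the difference between the separate, relaxed molecules of the two sides, left-hand side subtracted from right-hand side; structures are not part of the comparison: reactants and products are the gas-phase ones in both media; lower means further towards the negative; at 1.0 kcal/mol or less apart, two reaction energies are too close to call; neither the kind of energy nor the level changes: each number is an electronic reaction energy at B3LYP-D3(BJ)/def2-SVP. The difluoromethyl member has a reaction energy of 18.1 kcal/mol in the gas phase, the 4-bromophenyl member one of 11.9 kcal/mol: the 4-bromophenyl member is lower in reaction energy by 6.2 kcal/mol. For the reaction energy in a conductor-like polarizable continuum model of acetonitrile the calculation returns 15.7 kcal/mol for the difluoromethyl member and 10.4 kcal/mol for the 4-bromophenyl member; the difference comes to 5.3 kcal/mol, and the lower value belongs to the 4-bromophenyl member. The difference, the 4-bromophenyl member's reaction energy less the difluoromethyl member's, is itself a reaction energy: that of a formal exchange, the 4-bromophenyl member's reaction run forwards and the difluoromethyl member's run backwards. The step from the gas phase to the conductor-like model of acetonitrile changes the reaction energy of the difluoromethyl member by -2.4 kcal/mol and that of the 4-bromophenyl member by -1.5 kcal/mol: the difference goes from -6.2 kcal/mol to -5.3 kcal/mol, a change of 0.9 kcal/mol. The count for this class covers 202 pairs built from 157 reactions: one reaction energy shifts by 1.0 kcal/mol and a pair's difference by 0.4 kcal/mol (median sizes); in eight pairs out of ten the difference changes by 0.8 kcal/mol at most; ranking is possible in the gas phase for 108 pairs: in the conductor-like model of acetonitrile the ranking comes out the same in 99, opposite in none, too close to call in 9; that count includes this pair. If a further pair from the class is to be judged, take the difference as it stands in the gas phase and use that value in the conductor-like model of acetonitrile: eight pairs out of ten stay within 0.8 kcal/mol; the lower member stays the lower in 99 of 108 pairs that can be ranked; single reaction energies are shifted at least twice as much, 1.0 kcal/mol against 0.4 kcal/mol in the median; the accuracy of the continuum model is not what these counts test. Held against that rule, this pair's difference changes by 0.9 kcal/mol, outside the rule's 0.8 kcal/mol; and the 4-bromophenyl member keeps the lower reaction energy from the gas phase to the conductor-like model of acetonitrile.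

How often such an estimate holds was counted on some computed cases of the class; for further cases it may hold less often.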